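`CC[C:8]#[N+:6][CH2-:7].CC(C)(C)[C:3]#[CH:9]`

We start with what stands on the board: an ethyl group on C8, then N6 with its formal positive charge, the methylene carbon C7 with its formal negative charge, and in the second molecule a tert-butyl group on C3 beside the terminal carbon C9: `CC[C:8]#[N+:6][CH2-:7].CC(C)(C)[C:3]#[CH:9]>>CC[C:8]1=[N:6][CH2:7][CH:9]=[C:3]1C(C)(C)C`. As drawn, from left to right, this step is a 1,3-dipolar cycloaddition of a nitrile ylide to an alkyne. As drawn, two bonds form, C8-C3 and C7-C9. The product carries a ring of five atoms.

What should we make of this before any energy appears? The forecaster reasoned that the dipole had a high-lying occupied frontier orbital. It reasoned that no heteroatom stabilised the carbanionic end. The forecaster expected such a dipole to add intrinsically fast, even to an alkyne with no electronic activation. The forecaster thought that the tert-butyl group and the ethyl group would add some distortion to the barrier. The forecaster expected a great release of energy, since a triple bond and the cumulated dipole would give way to two sigma bonds, a carbon-nitrogen double bond and a conjugated ring double bond.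

Now we agree on how to count: here the level is ωB97M-V/def2-TZVP//B3LYP-D3(BJ)/def2-SVP in the gas phase, energies are told in electronic energy and a barrier is measured from the separated molecules, save where something else is named. For this saddle point the calculation gives a barrier that comes to 8.2 kcal/mol in electronic energy above the separated molecules at ωB97M-V/def2-TZVP//B3LYP-D3(BJ)/def2-SVP in the gas phase. The blind forecast of 8.0 kcal/mol for the barrier in electronic energy above the separated molecules at ωB97M-V/def2-TZVP//B3LYP-D3(BJ)/def2-SVP in the gas phase lies 0.2 kcal/mol under the calculated value and counts as a hit.

Let us keep the same saddle point and change the kind of energy, one step at a time. Zero-point energy brings us to a barrier that comes to 9.1 kcal/mol in electronic energy with zero-point energy above the separated molecules at ωB97M-V/def2-TZVP//B3LYP-D3(BJ)/def2-SVP in the gas phase. Enthalpy gives a barrier that comes to 8.8 kcal/mol in enthalpy above the separated molecules at ωB97M-V/def2-TZVP//B3LYP-D3(BJ)/def2-SVP in the gas phase. With free energy we reach a barrier that comes to 20.4 kcal/mol in free energy (harmonic, 1 atm) above the separated molecules at ωB97M-V/def2-TZVP//B3LYP-D3(BJ)/def2-SVP in the gas phase.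

The treatment of low modes after Grimme gives each vibration an entropy between that of a harmonic oscillator and that of a free rotor, closer to the rotor the softer the vibration, while zero-point energy and enthalpy stay harmonic. That treatment gives a barrier that comes to 21.3 kcal/mol in free energy (low modes after Grimme, 1 atm) above the separated molecules at ωB97M-V/def2-TZVP//B3LYP-D3(BJ)/def2-SVP in the gas phase. We change the standard state next, and the harmonic treatment gives a barrier that comes to 18.5 kcal/mol in free energy (harmonic, 1 M) above the separated molecules at ωB97M-V/def2-TZVP//B3LYP-D3(BJ)/def2-SVP in the gas phase. Its counterpart with the low modes after Grimme comes to a barrier that comes to 19.4 kcal/mol in free energy (low modes after Grimme, 1 M) above the separated molecules at ωB97M-V/def2-TZVP//B3LYP-D3(BJ)/def2-SVP in the gas phase.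

Now we hold the geometries still and change the method. Level after level on the same structures (the saddle point and the minima on both sides, from B3LYP-D3(BJ)/def2-SVP), the barrier in electronic energy above the separated molecules in the gas phase reads 6.0 kcal/mol at B3LYP-D3(BJ)/def2-SVP, 4.2 kcal/mol at B3LYP-D3(BJ)/6-31G(d), 6.3 kcal/mol at PBE0-D3(BJ)/def2-TZVP, 9.5 kcal/mol at ωB97X-D/def2-TZVP and 8.2 kcal/mol at ωB97M-V/def2-TZVP. Set against the geometry's own level, going from B3LYP-D3(BJ)/def2-SVP to B3LYP-D3(BJ)/6-31G(d)//B3LYP-D3(BJ)/def2-SVP, in electronic energy in the gas phase, lowers the barrier, counted from the separated molecules, by 1.8 kcal/mol. In the next comparison, going from B3LYP-D3(BJ)/def2-SVP to PBE0-D3(BJ)/def2-TZVP//B3LYP-D3(BJ)/def2-SVP, in electronic energy in the gas phase, moves the barrier, counted from the separated molecules, by 0.3 kcal/mol: the two values count as about the same. In the third, going from B3LYP-D3(BJ)/def2-SVP to ωB97X-D/def2-TZVP//B3LYP-D3(BJ)/def2-SVP, in electronic energy in the gas phase, raises the barrier, counted from the separated molecules, by 3.5 kcal/mol.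

We bring in continuum models at the end. With the first of them, going from the gas phase to a conductor-like polarizable continuum model of acetonitrile at B3LYP-D3(BJ)/def2-SVP, in electronic energy, raises the barrier, counted from the separated molecules, by 1.8 kcal/mol. With the second, going from the gas phase to the SMD (solvation model based on density) continuum model of acetonitrile at B3LYP-D3(BJ)/def2-SVP, in electronic energy, raises the barrier, counted from the separated molecules, by 1.9 kcal/mol. With the third, going from the gas phase to the SMD (solvation model based on density) continuum model of toluene at B3LYP-D3(BJ)/def2-SVP, in electronic energy, raises the barrier, counted from the separated molecules, by 1.7 kcal/mol.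

Where does the step lead? The path shows a reaction energy that comes to -86.0 kcal/mol in electronic energy between the minima at the two ends of the path at B3LYP-D3(BJ)/def2-SVP in the gas phase. The step has a reaction energy that comes to -90.4 kcal/mol in electronic energy between the minima at the two ends of the path at ωB97M-V/def2-TZVP//B3LYP-D3(BJ)/def2-SVP in the gas phase. The molecules show a reaction energy that comes to -94.0 kcal/mol in electronic energy between the separate, relaxed molecules of the two sides at ωB97M-V/def2-TZVP//B3LYP-D3(BJ)/def2-SVP in the gas phase. The blind forecast of -72.0 kcal/mol for the reaction energy in electronic energy between the separate, relaxed molecules of the two sides at ωB97M-V/def2-TZVP//B3LYP-D3(BJ)/def2-SVP in the gas phase lies 22.0 kcal/mol over the calculated value.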